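Student: How high is the barrier when the cyclopropane in `O=C1CO[C@H]2C[C@@H]12` opens to `CC1=COCC1=O`, and what does the transition state look like?

Tutor: Let us begin with what a forecaster could see and what was hidden. Visible were the two drawn structures, the list of bonds that change, and the method. Hidden was every number of the calculation. With labels, the step is `O=C1CO[C@H:1]2[CH2:4][C@@H:9]12>>O=C1CO[CH:1]=[C:9]1[CH3:4]`. In the reactant a three-membered ring of C1, C4 and C9 is fused to a five-membered ring that holds an oxygen atom and a ketone group. C1 is bonded to the ring oxygen, C9 is bonded to the carbonyl carbon and carries H9, and C4 is a methylene group. In the product the three-membered ring is gone. C1-C4 breaks, C9-H9 breaks, C4-H9 forms, and C4 is now a methyl group on C9. C1-C9 rises to a double bond. The four reacting atoms, C1, C4, H9 and C9, make up a ring of four at the transition state.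

From this the forecaster reasoned toward a barrier. It reasoned that the oxygen on C1 would support that carbon as the ring bond stretches. It thought that the ketone beside C9 should weaken the bond to H9, and that the new double bond would gain conjugation with the carbonyl group. The forecaster expected a strong release of energy from ring opening and conjugation, which should pull the barrier below that of a plain cyclopropane. It also reasoned that moving a hydrogen while cleaving a carbon-carbon bond would keep the barrier from becoming small.

On the geometry, the forecaster pictured ring opening as the event that enables the hydrogen transfer. C1-C4 should therefore be stretched a good deal at the transition state, while C9-H9 was expected to be only moderately stretched. The hydrogen would roughly bridge C9 and C4. The forecaster judged that one advanced change and one partial change should give a central transition state.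

Now the calculation.

The saddle point and the energies at ωB97X-D3/def2-TZVP are those of the data set of Grambow, Pattanaik and Green: electronic energies in the gas phase, each side as the set optimised it. The set checked that the motion of the imaginary mode fits the bonds that change and reports no path followed down from the saddle point. Bond orders (Wiberg, IAO basis) and IAO charges are ours, at B3LYP-D3(BJ)/def2-SVP on the set's geometries, as is any energy named at that level.

Look at the geometry of the saddle point. The calculation gives 1.15 Å for C4-H9 and 1.57 Å for C9-H9 and 1.56 Å for C1-C4 at the transition state. For reference, the ring bond shows a C1-C4 distance of 1.48 Å in the reactant, and the bond to hydrogen shows a C9-H9 distance of 1.08 Å. The bond orders address the same question: the bond order of C1-C4 at the transition state, 0.86, is larger than that of C9-H9, 0.20. On the share of change for each breaking bond: C9-H9 has made 78% of its change in bond order at the transition state, and C1-C4 has made 13% of its change in bond order. For the new bond to hydrogen, C4-H9 has made 74% of its change in bond order. Over all three, on average the three forming and breaking bonds stand at 55% of their change in bond order.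

Next the energies. The calculation gives a barrier of 72.0 kcal/mol above the reactant. For the step as a whole it gives a reaction energy of -19.1 kcal/mol. The back reaction faces a reverse barrier of 91.2 kcal/mol above the product.

That leaves the verdicts, item by item. On the bond to hydrogen at C9: the blind forecast of 1.35 Å for C9-H9 at the transition state was 0.22 Å too short. On the ring bond: the forecast of 2.10 Å for C1-C4 was 0.54 Å too long. On the position of the transition state: the blind forecast that the transition state would be central holds: this is a central transition state. On the height of the barrier: the blind forecast of 45.0 kcal/mol for the barrier was 27.0 kcal/mol too low.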